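Which bonds have to be made and broken in `C[C:8](N)([OH:5])[CH:7](C)C>>C[C:8](N)=[O:5].C[CH2:7]C`, and what becomes of C7-H5, O5-H5, C8-C7 and C8-O5? What is called its class here: steps of two public data sets, computed anew, whose bonds form, break and change in order between the same elements and in the same pattern as this one's.

What is the reactant? It is one neutral molecule, an amino alcohol with its amino group and its hydroxyl group on the same carbon, C8. The hydroxyl group is O5 with H5 on it. C8 bears a methyl group as well, and its fourth neighbour is C7. C7 is a carbon with one hydrogen of its own and two methyl groups. The molecule as drawn has no ring, no multiple bond and no formal charge on any atom.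

Which bonds are lost? O5-H5 breaks, and C8-C7 breaks. O5-H5 belongs to the hydroxyl group; C8-C7 joins the two branched carbons of the skeleton.

Which bonds take their place? C7-H5 forms, the one new bond of the step. C8-O5 rises to a double bond.

Which atoms take part at the saddle point? C7, H5, O5 and C8 are the reacting atoms, and at the saddle point they form a ring of four atoms. No bond to the amino group changes, and none to the methyl groups.

What comes out? Two neutral molecules. `C[C:8](N)=[O:5]` is acetamide: C8 keeps its methyl and amino groups and now bears a carbonyl oxygen, O5, which carries no hydrogen. `C[CH2:7]C` is propane: C7 keeps its two methyl groups and now bears two hydrogens, the former H5 among them.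

The geometries come from B3LYP-D3(BJ)/def2-SVP; the barriers, electronic energies in the gas phase, count from the minimum at the reactant end of the path. 73.2 kcal/mol at M06-2X/def2-TZVP, 72.9 kcal/mol at ωB97M-V/def2-TZVP: this step's barrier moves by -0.3 kcal/mol between the two. Its class, 194 steps computed alike, has a median of -0.3 kcal/mol for that change, with eight of ten from -1.2 kcal/mol to 0.0 kcal/mol: this step lies inside that span. The class's median move, -0.3 kcal/mol, is small: what counts on a next step of this class computed alike is the allowance: the barrier at M06-2X/def2-TZVP with the median added came within 0.9 kcal/mol of the barrier at ωB97M-V/def2-TZVP in eight of ten or more of these steps. On this step itself 73.2 kcal/mol with the median added gives 72.9 kcal/mol, 0.0 kcal/mol from the 72.9 kcal/mol at ωB97M-V/def2-TZVP: within that allowance; with nothing added the two barriers lie 0.3 kcal/mol apart; this step is one of the 194 steps counted.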